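At the reactant end of the path stand two separate molecules, and I read them as I read any drawing. One is the azide `C=CC[N:8]=[N+:6]=[N-:5]`, the other the alkene `C[C:9](C=O)=[CH2:1]`. In the azide, N8 carries the allyl chain, N6 is the middle nitrogen with the formal plus charge, and N5 is the end nitrogen with the formal minus charge. In the alkene, C1 is the methylene end of the double bond, and C9 is the other end, carrying a methyl group and the aldehyde group. The whole change as drawn is `C=CC[N:8]=[N+:6]=[N-:5].C[C:9](C=O)=[CH2:1]>>C=CC[N:8]1[N:6]=[N:5][C@:9](C)(C=O)[CH2:1]1`.

As drawn, from left to right, this step is a 1,3-dipolar cycloaddition of an azide to an alkene.

Two bonds form, N8-C1 and N5-C9. N8-N6 drops to a single bond, and C1-C9 drops to a single bond. The drawing closes a ring of five atoms, N8, N6, N5, C9 and C1, with C9 now bonded to four different groups. The allyl chain on N8 and the aldehyde group on C9 are drawn alike on both sides. A chemist who wants this ring needs two things from the path: where its top lies and what it costs.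

The path runs in one stage. The level is B3LYP-D3(BJ)/def2-SVP in the gas phase, the energies are given in electronic energy and a barrier is counted from the complex of the two partners, unless something else is named. Bond orders are Wiberg bond orders in the IAO basis.

The atoms to watch are N8 and C1, and N5 and C9. Once 24% of the stretch of the path in which the bonds change lies behind, the electronic energy at B3LYP-D3(BJ)/def2-SVP in the gas phase has come to 11.2 kcal/mol above the complex of the two partners; N8-C1 measures 2.23 Å (bond order 0.19), N5-C9 measures 2.54 Å (0.10).

Where does the transition state lie for the two new bonds, N8-C1 and N5-C9? The transition state comes at 42% of the stretch of the path in which the bonds change.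

How high is the top of the path at which C1 and C9 meet the two azide ends? It comes out as a 14.0 kcal/mol barrier at B3LYP-D3(BJ)/def2-SVP in the gas phase, in electronic energy, above the complex of the two partners. On the same geometry, a second method gives an 18.7 kcal/mol barrier at ωB97M-V/def2-TZVP//B3LYP-D3(BJ)/def2-SVP in the gas phase, in electronic energy, above the complex of the two partners.

How far have N8-C1 and N5-C9 come by then? The two forming bonds have made 34% of their change in bond order at the transition state, on average: by that measure (under 40% early, over 60% late) it is early; where it lies on the way, in per cent of the stretch, is another measure.

The same two pairs of atoms, N8 with C1 and N5 with C9, are the ones to look at next. Once 51% of the stretch of the path in which the bonds change lies behind, the electronic energy at B3LYP-D3(BJ)/def2-SVP in the gas phase has come to 12.8 kcal/mol above the complex of the two partners; N8-C1 measures 1.91 Å (bond order 0.54), N5-C9 measures 2.24 Å (0.36).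

The point at 51% of that stretch is not the path's end: its energy stands 34.5 kcal/mol above the minimum at the product end of the path. The calculation gives a reaction energy of -21.7 kcal/mol at B3LYP-D3(BJ)/def2-SVP in the gas phase, in electronic energy, between the minima at the two ends of the path.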